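Which bonds change in this step, and what does the calculation give for its barrier?

Good question, and we can start from the drawing, one reacting atom at a time. Here is the reaction: `Clc1ccc(/[CH:1]=[CH:3]/[CH2:4][B:6]2OCCO2)cc1>>Clc1ccc([C@H:1]([CH:3]=[CH2:4])[B:6]2OCCO2)cc1`. The step drawn here, read from left to right, is a 1,3-borotropic shift of an allylboron compound.

Take the left-hand molecule, `Clc1ccc(/[CH:1]=[CH:3]/[CH2:4][B:6]2OCCO2)cc1`, and walk along its three-carbon chain. C1 carries one hydrogen and a benzene ring, and that ring has a chlorine atom para to C1. C3 carries one hydrogen and is joined to C1 by a double bond, drawn trans. C4 is a methylene carbon, joined to C3 by a single bond and to the boron atom B6. Besides C4, B6 is bonded to two oxygen atoms. These two oxygens are linked by a two-carbon bridge, so boron sits in a five-membered ring of one boron, two oxygens and two carbons. Boron has three bonds in this molecule, and nothing in the drawing carries a formal charge.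

Now follow the bonds that change, all in the same step. The B6-C4 bond breaks and the B6-C1 bond forms. The C3-C1 bond drops to a single bond, and the C4-C3 bond rises to a double bond. The five-membered ring and the chlorinated benzene ring are drawn the same on both sides.

What is new in the product, `[CH2:4]=[CH:3][C@H:1]([B:6]1OCCO1)c1ccc(Cl)cc1`, is a terminal double bond at the end of the chain and a C1 that bears four different groups: hydrogen, the chlorinated ring, boron and C3. It is drawn as a stereocentre of one configuration.

Gas phase, electronic energies, barriers from the reactant at its lowest located minimum; the geometries come from B3LYP-D3(BJ)/def2-SVP.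

+1.5 kcal/mol: by so much this step's barrier moves from M06-2X/def2-TZVP, 39.0 kcal/mol, to ωB97M-V/def2-TZVP, 40.5 kcal/mol.

Eight of ten of the 47 steps of its class computed alike show a move between +1.2 kcal/mol and +1.7 kcal/mol, with a median of +1.5 kcal/mol: this step lies inside that span.

Add the class's median to a barrier at M06-2X/def2-TZVP: in eight of ten or more of these steps the sum lay within 0.3 kcal/mol of the barrier at ωB97M-V/def2-TZVP; on a next step of the class allow for as much.

Tried on this step: 40.5 kcal/mol expected, 40.5 kcal/mol found at ωB97M-V/def2-TZVP: off by 0.0 kcal/mol, inside the allowance.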